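Look at the two reactants side by side before you think about any energy. The first is `CC(C)(N)[CH:7]([OH:8])[CH:6]=[O:2]`, the second `O=CNC[CH:7]([OH:8])[CH:6]=[O:2]`. In both, C7 carries the hydrogen H7, the hydroxyl oxygen O8 with its hydrogen H8, and the aldehyde carbon C6, which is double-bonded to O2. What differs? Only the remaining group on C7: 2-aminopropan-2-yl in one member, formamidomethyl in the other. The varied group sits directly on an atom that gives up a bond.

Now the products, `CC(C)(N)[C:7](=[O:8])[CH2:6][OH:2]` and `O=CNC[C:7](=[O:8])[CH2:6][OH:2]`. Set against the reactants, C7-H7 breaks and C6-H7 forms. Likewise O8-H8 breaks and O2-H8 forms. C7-O8 rises to a double bond, and C6-O2 drops to a single bond. The reacting atoms form a ring of six at the saddle point.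

What would you guess from the structures alone? The forecaster pictured H7 going over as a hydride, and it reasoned that C7 would carry partial positive character at the saddle point. The forecaster argued that the group on C7 should therefore decide which barrier stands where. The tertiary carbon with its two methyl groups and its amino nitrogen was expected to push electron density toward C7. The forecaster thought that this group would also be more at ease as C7 flattens. The amide of the other member was expected to pull density away from C7, and the forecaster thought that its internal contacts could hold the reactant down. Both effects were expected to be small.

To test this you need energies and a convention for them: barriers are counted from the reactant as the data set optimised it on its own; unless something else is named they are given in electronic energy, in the gas phase, at B3LYP-D3/TZVP. The energies are the RGD1 data set's own, at B3LYP-D3/TZVP; the set assigned each saddle point to its reaction with a trained classifier and reports no path followed from any of them at a DFT level; bond orders and charges are ours, at B3LYP-D3(BJ)/def2-SVP on the data set's geometries. For the pair the calculation gives a plain answer: the barrier in electronic energy at B3LYP-D3/TZVP in the gas phase (above the reactant as the data set optimised it on its own) of the formamidomethyl member lies 3.2 kcal/mol above that of the 2-aminopropan-2-yl member. On which member that is: the blind forecast that the 2-aminopropan-2-yl member would have the lower barrier holds: the barrier in electronic energy at B3LYP-D3/TZVP in the gas phase (above the reactant as the data set optimised it on its own) for the 2-aminopropan-2-yl member, 41.0 kcal/mol, is lower than that for the formamidomethyl member, 44.2 kcal/mol. On the size of the gap: the blind forecast of 2.0 kcal/mol for the gap by which the 2-aminopropan-2-yl member would lie below the other, both barriers taken in electronic energy at B3LYP-D3/TZVP in the gas phase (above the reactant as the data set optimised it on its own), came out 1.2 kcal/mol too small, which counts as a hit.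

Next, the saddle points themselves, and a word on the yardstick: the bond orders are of Wiberg's kind, in the IAO basis, at B3LYP-D3(BJ)/def2-SVP on the data set's geometries. The varied group stands on C7. The bond to ask about is C7-H7, set against the hydroxyl bond: C7-H7 is further along than O8-H8 at the transition state of the 2-aminopropan-2-yl member, and at the transition state of the formamidomethyl member, C7-H7 is further along than O8-H8. For the two bonds to H8 the calculation finds that at the transition state of the 2-aminopropan-2-yl member, O8-H8 and O2-H8 are about equally far along, and O8-H8 and O2-H8 are about equally far along at the transition state of the formamidomethyl member. On position, the transition state is central in both members. Put the two saddle points next to each other, bond by bond: the two members are about the same in the C6-H7 distance, the O2-H8 distance, the C7-H7 distance, the O8-H8 distance, the share of its change in bond order that C6-H7 has made, the share of its change in bond order that O2-H8 has made, the share of its change in bond order that C7-H7 has made and the share of its change in bond order that O8-H8 has made, all at the transition state. Now look at the product side, one member at a time. For the first the calculation gives a reaction energy of -2.9 kcal/mol in electronic energy at B3LYP-D3/TZVP in the gas phase (between the molecules of the two sides, each as the data set optimised it on its own) for the 2-aminopropan-2-yl member. For the second it gives a reaction energy of -0.7 kcal/mol in electronic energy at B3LYP-D3/TZVP in the gas phase (between the molecules of the two sides, each as the data set optimised it on its own) for the formamidomethyl member. Side by side, the calculation finds that the reaction energy in electronic energy at B3LYP-D3/TZVP in the gas phase (between the molecules of the two sides, each as the data set optimised it on its own) for the 2-aminopropan-2-yl member, -2.9 kcal/mol, is lower than that for the formamidomethyl member, -0.7 kcal/mol.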